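The acetyl member is `CC(=O)[N-:4]/[N+:8](C)=[N:9]/C.[CH:5]#[CH:7]>>CC(=O)[N:4]1[N:8](C)[N:9](C)[CH:5]=[CH:7]1`, and the methyl member is `C/[N:9]=[N+:8](\C)[N-:4]C.[CH:5]#[CH:7]>>C[N:9]1[N:8](C)[N:4](C)[CH:7]=[CH:5]1`.

The pair shown is made of two reactions of a single class: from left to right as drawn, a 1,3-dipolar cycloaddition of an azimine to an alkyne each time.

The single change between the two structures is the group on N4: an acetyl group in the acetyl member, a methyl group in the methyl member. The left-hand side of each reaction holds two molecules. One is the azimine, an open chain of three nitrogen atoms running N4, N8, N9, with a formal negative charge on N4, a formal positive charge on N8, and a double bond drawn between N9 and N8. The other is the alkyne, with a triple bond between C5 and C7. The right-hand side of each reaction holds one uncharged molecule, a five-membered ring of N4, N8, N9, C5 and C7. Two new bonds appear there, N9-C5 and N4-C7. N9-N8 drops to a single bond, and C5-C7 drops to a double bond. As drawn, no bond is lost outright. In each member the changed group sits directly on N4, on the left-hand side and on the right-hand side alike, and N4 is an atom of the new bond N4-C7.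

Which member has the lower, that is the more negative, reaction energy is said only for differences above 1.0 kcal/mol; both reaction energies are defined alike: the difference between the separate, relaxed molecules of the two sides, with the left-hand side subtracted; structures are not part of the comparison: reactants and products are those of B3LYP-D3(BJ)/def2-SVP, and so are the harmonic frequencies; only the kind of energy changes; level and medium stay B3LYP-D3(BJ)/def2-SVP and the gas phase; free energy is meant at 298.15 K, with each molecule as an ideal gas at 1 atm; a product that is one molecule has less free motion than the two reactants had, and only the free energy counts that loss of entropy.

The reaction energies in electronic energy are -65.1 kcal/mol (the acetyl member) and -54.6 kcal/mol (the methyl member); the difference comes to 10.5 kcal/mol, and the lower value belongs to the acetyl member.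

In free energy the reaction energy of the acetyl member is -48.8 kcal/mol and that of the methyl member -39.4 kcal/mol; the difference comes to 9.4 kcal/mol, and the lower value belongs to the acetyl member.

Subtracting the acetyl member's reaction energy from the methyl member's gives the energy of a formal exchange: the methyl member's reaction forwards, the acetyl member's backwards.

The step from electronic energy to free energy changes the reaction energy of the acetyl member by +16.3 kcal/mol and that of the methyl member by +15.2 kcal/mol; with its sign, the difference is +10.5 kcal/mol before and +9.4 kcal/mol after the change, 1.1 kcal/mol apart.

In this class, where 570 pairs of 377 reactions are counted, a pair's difference changes by a median of 0.7 kcal/mol, against 17.1 kcal/mol for a reaction energy alone, both as sizes; in eight pairs out of ten the change is 1.3 kcal/mol or less; of 447 pairs with a lower member in electronic energy, that member is still the lower in free energy in 418, the other one in 1, and the call is too close in 28; that count includes this pair.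

Given a further pair from this class, no correction is applied: the difference in electronic energy is taken over in free energy, and eight times out of ten that misses by 1.3 kcal/mol or less; the lower member stays the lower in 418 of 447 pairs that can be ranked; single reaction energies are shifted at least twice as much, 17.1 kcal/mol against 0.7 kcal/mol in the median; the counts compare one setting with the other and give no verdict on the harmonic treatment.

This pair's own difference changes by 1.1 kcal/mol between the two settings, within the rule's 1.3 kcal/mol; the ranking is the same both times: the acetyl member lies lower in electronic energy and in free energy.

How often such an estimate holds was counted on some computed cases of the class; for further cases it may hold less often.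

On the same geometries the more reliable ωB97M-V/def2-TZVP gives electronic reaction energies of -62.6 kcal/mol for the acetyl member and -53.9 kcal/mol for the methyl member.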